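Read the groups on the reacting atoms in `COC[C:9](=[CH2:7])[CH2:1][O:5][C:3](C)=[S:2]>>COC[C:9]([CH2:7][S:2][C:3](C)=[O:5])=[CH2:1]`: C9 carries a methoxymethyl group, and C3 carries a methyl group. The step drawn here, read from left to right, is a [3,3] rearrangement of an O-allylic thiono compound to the S-allylic thiolo compound, drawn as one step. What, then, are you looking at on the left? The reactant `[CH2:7]=[C:9](COC)[CH2:1][O:5][C:3](C)=[S:2]` is an open-chain thionoester of acetic acid. Its alcohol part is an allyl chain: O5 is bonded to the methylene carbon C1, C1 to C9, and C9 to the methylene end C7 by a double bond. Its acid part has S2 double-bonded to C3, and C3 is bonded to O5. And on the right? The product `[CH2:1]=[C:9](COC)[CH2:7][S:2][C:3](C)=[O:5]` is an open-chain thioester of acetic acid, an isomer of the reactant, and its allyl chain hangs on sulfur. Which bond is new? S2-C7 forms, joining the sulfur to what was the methylene end of the double bond. Which bond is gone? O5-C1 breaks, cutting the allyl chain off the oxygen. What becomes of the double bonds as drawn? On the acid side, C3-O5 rises to a double bond and S2-C3 drops to a single bond. On the allyl side, C1-C9 rises to a double bond and C9-C7 drops to a single bond.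

Everything here is at B3LYP-D3(BJ)/def2-SVP in the gas phase, the geometries and harmonic frequencies too; for both reaction energies the reactant side's energy is taken off the product side's: a difference between the reactant and the product, each at its lowest located minimum; in this class one molecule becomes another; free energies are for ideal gases at 298.15 K, each species at 1 atm. In electronic energy the reaction energy is -11.0 kcal/mol, in free energy -14.0 kcal/mol: this step's correction comes to -3.0 kcal/mol. The correction splits into -0.9 kcal/mol from zero-point energy and thermal enthalpy and -2.1 kcal/mol from the entropy term. Whatever the class, over 14,077 computed steps in which one molecule becomes another, the largest with 26 non-hydrogen atoms, the corrections have their median at 0.0 kcal/mol; -1.7 kcal/mol to +2.8 kcal/mol holds four in five; where no class is known, nothing is added to the electronic reaction energy; keep a margin of 2.8 kcal/mol. Narrowed to this class (344 counted steps) the median correction is -1.0 kcal/mol and four in five fall between -1.8 kcal/mol and -0.2 kcal/mol; the step told here stands under that range. The reaction energy in free energy of a further step of this class is estimated by its electronic reaction energy less 1.0 kcal/mol, the margin being 0.8 kcal/mol, that range's farthest reach from its median; such a margin covers the correction alone and says nothing of how accurate either reaction energy is. On this step the coarser rule adds nothing: -11.0 kcal/mol against -14.0 kcal/mol computed, 3.0 kcal/mol apart, outside the coarser rule's margin of 2.8 kcal/mol. With the class's median instead, -11.0 kcal/mol less 1.0 kcal/mol makes -12.0 kcal/mol, 2.0 kcal/mol away from the computed -14.0 kcal/mol, outside the class's margin of 0.8 kcal/mol; on this step the class's rule is the closer of the two.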